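Question: how high is the barrier of the step below at three levels of theory, and how far does each of the two single-point levels stand from the level that supplied the geometries?

The step is `[CH:1]#[N+:4][NH-:5].C1CC1[C:7]#[CH:6]>>C1CC1[c:7]1[cH:1][n:4][nH:5][cH:6]1`. In `[CH:1]#[N+:4][NH-:5]`, C1 carries one hydrogen and a triple bond to N4, which bears the positive charge; N5, bonded to N4, carries one hydrogen and the negative charge. In `C1CC1[C:7]#[CH:6]`, C6 is the alkyne end with its hydrogen, and C7 bears the cyclopropyl group, the one substituent next to any reacting atom. Two bonds form, C1-C7 and N5-C6. In `C1CC1[c:7]1[cH:1][n:4][nH:5][cH:6]1` they close a ring of five atoms, running C7, C1, N4, N5, C6, with the cyclopropyl group still on C7 and both formal charges gone. C1-N4 and C7-C6, drawn as triple bonds on the left, are ring bonds on the right.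

The step drawn here, read from left to right, is a 1,3-dipolar cycloaddition of a nitrile imine to an alkyne.

The saddle point and the minima on both sides were optimised at B3LYP-D3(BJ)/def2-SVP. At the saddle point, the reacting atoms form a ring of five atoms. Every other level is a single point on those geometries. What is the barrier at each level, what is the reaction energy at each, and how large is each shift? What follows is electronic energy at B3LYP-D3(BJ)/def2-SVP in the gas phase wherever nothing else is named, with each barrier counted from the separated molecules.

The calculation gives the step an 8.0 kcal/mol barrier in electronic energy above the separated molecules at B3LYP-D3(BJ)/def2-SVP in the gas phase. The first single point yields a 10.5 kcal/mol barrier in electronic energy above the separated molecules at M06-2X/6-311+G(d,p)//B3LYP-D3(BJ)/def2-SVP in the gas phase. The second single point yields a 12.3 kcal/mol barrier in electronic energy above the separated molecules at M06-2X/def2-TZVP//B3LYP-D3(BJ)/def2-SVP in the gas phase.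

Now the whole step, from the two reactants to the ring. Its energy balance starts from a reaction energy in electronic energy between the separate, relaxed molecules of the two sides at B3LYP-D3(BJ)/def2-SVP in the gas phase that comes to -108.0 kcal/mol. The first single point brings a reaction energy in electronic energy between the separate, relaxed molecules of the two sides at M06-2X/6-311+G(d,p)//B3LYP-D3(BJ)/def2-SVP in the gas phase that comes to -107.8 kcal/mol. The second brings a reaction energy in electronic energy between the separate, relaxed molecules of the two sides at M06-2X/def2-TZVP//B3LYP-D3(BJ)/def2-SVP in the gas phase that comes to -105.9 kcal/mol.

What remains is the shift of each single point, in the same order. In electronic energy in the gas phase, the change from B3LYP-D3(BJ)/def2-SVP to M06-2X/6-311+G(d,p)//B3LYP-D3(BJ)/def2-SVP raises the barrier, counted from the separated molecules, by 2.4 kcal/mol. Then, in electronic energy in the gas phase, the change from B3LYP-D3(BJ)/def2-SVP to M06-2X/def2-TZVP//B3LYP-D3(BJ)/def2-SVP raises the barrier, counted from the separated molecules, by 4.3 kcal/mol.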